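`O=c1o[cH:2][cH:8][cH:7][c:9]1C(F)(F)F.FC(F)(F)[C:3]#[CH:6]>>O=C1O[C@H:2]2[CH:8]=[CH:7][C@:9]1(C(F)(F)F)[CH:6]=[C:3]2C(F)(F)F`

`C[c:9]1c(=O)o[cH:2][cH:8][cH:7]1.FC(F)(F)[C:3]#[CH:6]>>C[C@:9]12C(=O)O[C@H:2]([CH:8]=[CH:7]1)[C:3](C(F)(F)F)=[CH:6]2`

The pair shown is made of two reactions of a single class: from left to right as drawn, a Diels-Alder reaction of a 2-pyrone with an alkyne each time.

The alkyne is the same in both: a terminal triple bond, C6-C3, with a trifluoromethyl group on C3 and a hydrogen on C6. The pyrone ring is also built the same way in both, with six ring atoms: the carbonyl carbon, the ring oxygen, then C2, C8, C7 and C9, and C9 is joined back to the carbonyl carbon. The left-hand side of the trifluoromethyl member and of the methyl member is two molecules, a pyrone and that alkyne. The right-hand side is one bicyclic molecule in which C2 and C9 are linked by three bridges of two atoms each: C8 and C7, C3 and C6, and the ring oxygen with the carbonyl carbon.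

Two new bonds stand on the right-hand side in both members: C9-C6 and C2-C3. No pair of bonded atoms comes apart. C7-C8 rises to a double bond, C9-C7 drops to a single bond, and C8-C2 drops to a single bond. C6-C3, a triple bond on the left, is a double bond on the right.

The one group that differs stands on C9: a trifluoromethyl group in the trifluoromethyl member, a methyl group in the methyl member. On the left-hand side it sits on a ring carbon next to the carbonyl carbon, directly on an atom whose bonds change. On the right-hand side it is still on C9, which now has four neighbours: that group, the carbonyl carbon, C7 and C6.

The four reaction energies are electronic energies, computed at B3LYP-D3(BJ)/def2-SVP; which member has the lower, that is the more negative, reaction energy is said only for differences above 1.0 kcal/mol; the structures of reactants and products were optimised once, in the gas phase, and both media use them; right-hand side less left-hand side, taken between the separate, relaxed molecules of the two sides: that is either member's reaction energy.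

In the gas phase the trifluoromethyl member shows a reaction energy of -43.9 kcal/mol, the methyl member one of -42.6 kcal/mol, so that the trifluoromethyl member lies 1.3 kcal/mol lower.

Taken in a conductor-like polarizable continuum model of toluene, the reaction energy is -42.6 kcal/mol in the trifluoromethyl member's case and -41.9 kcal/mol in the methyl member's; with a difference of 0.7 kcal/mol no lower member is named.

Subtracting the trifluoromethyl member's reaction energy from the methyl member's gives the energy of a formal exchange: the methyl member's reaction forwards, the trifluoromethyl member's backwards.

As the medium changes, the trifluoromethyl member's reaction energy shifts by +1.3 kcal/mol, the methyl member's by +0.7 kcal/mol; the difference reads +1.3 kcal/mol in the gas phase and +0.7 kcal/mol in the conductor-like model of toluene and so changes by 0.6 kcal/mol.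

In this class, where 533 pairs of 315 reactions are counted, 0.3 kcal/mol is the median size of a difference's change, 1.1 kcal/mol that of a reaction energy's shift; in eight pairs out of ten the change is 0.5 kcal/mol or less; of 414 pairs with a lower member in the gas phase, that member is still the lower in the conductor-like model of toluene in 395, the other one in none, and the call is too close in 19; that count includes this pair.

If a further pair from the class is to be judged, the difference in the conductor-like model of toluene can be put equal to the one in the gas phase, a rule that is off by 0.5 kcal/mol or less eight times out of ten; in 395 of the 414 ranked pairs the lower member stays the same; the 0.3 kcal/mol of a difference compares with 1.1 kcal/mol for a reaction energy on its own: at least double; whether the continuum model is right in itself, these counts do not say.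

For this pair the rule is off by 0.6 kcal/mol, a miss outside the 0.5 kcal/mol that covers eight pairs in ten; and a ranking is possible in the gas phase (the trifluoromethyl member lower) but not in the conductor-like model of toluene.

How often such an estimate holds was counted on some computed cases of the class; for further cases it may hold less often.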